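Let us begin with what the drawing tells us. The diene `[CH2:3]=[CH:4][CH:5]=[CH2:8]` is bare: C3 and C8 are its methylene ends, C4 and C5 the inner carbons, and none of them carries a substituent. The partner `O=C1[CH:6]=[CH:2]C(=O)C(Br)=C1` is a six-membered ring with two carbonyl groups and two ring double bonds. One of those double bonds bears the bromine. The other one is C6-C2, with a hydrogen on each carbon and a carbonyl carbon next to each. It is this unsubstituted double bond that reacts.

We write the whole step as `[CH2:3]=[CH:4][CH:5]=[CH2:8].O=C1C=C(Br)C(=O)[CH:2]=[CH:6]1>>O=C1C=C(Br)C(=O)[C@@H:2]2[CH2:8][CH:5]=[CH:4][CH2:3][C@H:6]12`. C3-C6 forms and C8-C2 forms. C3-C4 drops to a single bond, C5-C8 drops to a single bond, and so does C6-C2, while C4-C5 rises to a double bond. In the product `O=C1C=C(Br)C(=O)[C@@H]2CC=CC[C@H]12` a new six-membered ring is fused to the old one. At the saddle point the reacting atoms form a ring of six atoms, and the approach we are looking at is the exo one. The saddle point and the minima on both sides were optimised at B3LYP-D3(BJ)/def2-SVP in the gas phase; each further level is a single point on those structures.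

Now our questions. How high is the barrier, and how does the number differ when we name another level? Before any energy goes on the board, we fix our convention: unless something else is named, an energy here is an electronic energy at B3LYP-D3(BJ)/def2-SVP in the gas phase, and a barrier is counted from the separated molecules.

We take the shifts before the barriers, starting with the level that keeps the same functional name. Set against B3LYP-D3(BJ)/def2-SVP, B3LYP/6-31G(d)//B3LYP-D3(BJ)/def2-SVP raises the barrier, counted from the separated molecules, by 10.0 kcal/mol, both in electronic energy in the gas phase (this shift includes the effect of dropping the dispersion correction). Next we put the dispersion term back in with that basis set: set against B3LYP-D3(BJ)/def2-SVP, B3LYP-D3(BJ)/6-31G(d)//B3LYP-D3(BJ)/def2-SVP moves the barrier, counted from the separated molecules, by 0.8 kcal/mol, which counts as about the same, both in electronic energy in the gas phase. Then we come to the remaining level on our board: set against B3LYP-D3(BJ)/def2-SVP, PBE0-D3(BJ)/def2-TZVP//B3LYP-D3(BJ)/def2-SVP moves the barrier, counted from the separated molecules, by 0.2 kcal/mol, which counts as about the same, both in electronic energy in the gas phase.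

What are the barriers themselves, in that order of levels? As computed, keeping the structures of the saddle point and of the minima on both sides as B3LYP-D3(BJ)/def2-SVP gave them, the barrier in electronic energy above the separated molecules in the gas phase is 9.0 kcal/mol at B3LYP-D3(BJ)/def2-SVP, 19.1 kcal/mol at B3LYP/6-31G(d), 8.2 kcal/mol at B3LYP-D3(BJ)/6-31G(d) and 9.2 kcal/mol at PBE0-D3(BJ)/def2-TZVP.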